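The forecaster thought that electrons would shift around a ring in one concerted move, with one transition state and no intermediate.

I read the drawing before going on. The reactant is `[CH2:6]=[CH:9][O:1][CH2:3][C:2]#[C:7]C1CCC1`. A vinyl group, C9 and C6, hangs on O1. O1 links it to the methylene carbon C3. C3 is bonded to the alkyne carbon C2. The triple bond runs from C2 to C7, and C7 carries the cyclobutyl group. The product is `[CH2:3]=[C:2]=[C:7]([CH2:6][CH:9]=[O:1])C1CCC1`. C9 is now an aldehyde carbon, C6 is bonded to C7, and C7, C2 and C3 make up an allene. So O1-C3 breaks and C6-C7 forms. C9-O1 rises to a double bond, and so does C3-C2. C6-C9 drops to a single bond. C2-C7 goes from triple to double. I have the map now.

What would the climb cost? The forecaster reasoned that two pi systems would have to bend into an ordered arrangement. It thought that deforming an alkyne toward an allene would cost more than bending an alkene. It judged the cyclobutyl group to be an ordinary alkyl group. It expected a slight stabilisation of the allene carbon and a slight resistance at C7, and it reasoned that the two would roughly cancel. It expected no extra resistance at C6, the unsubstituted vinyl end. The forecaster concluded that the barrier would lie a bit above that of the simplest aliphatic vinyl ether rearrangement.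

And the geometry? The forecaster pictured a somewhat dissociative transition state. It expected O1-C3 to be stretched past its resting length, while C6-C7 should still be long. It reasoned that the alkyne partner would make the forming bond even longer than an all-alkene case would. It judged that bond breaking would be advanced and bond making less so. It concluded that the transition state would be central, roughly midway along the path.

Now to the calculation.

The step drawn here, read from left to right, is a propargyl Claisen-type [3,3]-sigmatropic rearrangement to an allene.

I take the height of the climb. Barriers are counted from the reactant at its lowest located minimum; unless something else is named they are given in free energy (harmonic, 1 M), in the gas phase, at ωB97M-V/def2-TZVP//B3LYP-D3(BJ)/def2-SVP. The calculation gives a barrier in free energy (harmonic, 1 M) above the reactant at its lowest located minimum at ωB97M-V/def2-TZVP//B3LYP-D3(BJ)/def2-SVP in the gas phase that comes to 31.9 kcal/mol. The blind forecast of 32.0 kcal/mol for the barrier in free energy (harmonic, 1 M) above the reactant at its lowest located minimum at ωB97M-V/def2-TZVP//B3LYP-D3(BJ)/def2-SVP in the gas phase lies 0.1 kcal/mol over the calculated value and counts as a hit.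

Next I weigh the two ends of the step against each other. I write down a reaction energy of -20.5 kcal/mol in free energy (harmonic, 1 M) between the separate, relaxed molecules of the two sides at ωB97M-V/def2-TZVP//B3LYP-D3(BJ)/def2-SVP in the gas phase.

What does the path look like? The path has a single stage. The saddle point carries a single imaginary frequency of 510i cm-1. Of the stretching of the two forming and breaking bonds in the imaginary mode, O1-C3 makes up 60%. Of the stretching of the two forming and breaking bonds in the imaginary mode, C6-C7 makes up 40%.

I go to the breaking bond. The optimised structures have an O1-C3 distance of 1.42 Å at the reactant end of the path and an O1-C3 distance of 1.83 Å at the transition state. The forecast of 1.95 Å for O1-C3 is 0.12 Å longer than the calculated value and counts as a hit.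

I go to the forming bond. The computed path holds a C6-C7 distance of 1.52 Å at the product end of the path and a C6-C7 distance of 2.22 Å at the transition state. The forecast of 2.25 Å for C6-C7 is 0.03 Å longer than the calculated value and counts as a hit.

Now the bond orders and charges. By bond order is meant the Wiberg bond order in the IAO basis, by charge the IAO charge, at B3LYP-D3(BJ)/def2-SVP. I begin with the two bonds that are made and broken, and I read C6-C7 with a bond order of 0.32 at the transition state and O1-C3 with a bond order of 0.50. The ring's other four bonds come next. I find C9-O1 with a bond order of 1.36 and C3-C2 with a bond order of 1.38. Then come C6-C9 with a bond order of 1.52 and C2-C7 with a bond order of 2.36.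

For the charges I keep each atom's two values side by side. I compare -0.33 e on O1 at the reactant end of the path with -0.40 e on O1 at the transition state. For the methylene carbon I have -0.05 e on C3 at the reactant end of the path and -0.12 e on C3 at the transition state. The vinyl end has -0.36 e on C6 at the reactant end of the path and -0.32 e on C6 at the transition state. The alkyne carbon with the cyclobutyl group has -0.04 e on C7 at the reactant end of the path and 0.01 e on C7 at the transition state.

How far along the path does the saddle point stand? C6-C7 has made 32% of its change in bond order. O1-C3 has made 47% of its change in bond order. On average the two forming and breaking bonds stand at 40% of their change in bond order. The blind forecast that the transition state would be central does not hold: the transition state is early.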